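Study note, one step, drawn like this: `C[C:3]#[N+:2][CH2-:5].C/[CH:9]=[CH:8]\C(F)(F)F>>C[C:3]1=[N:2][CH2:5][C@H:8](C(F)(F)F)[C@@H:9]1C`. On seeing these structures the forecaster thought that C5 would be the reactive end of the chain of three atoms, given its negative charge and soft character, but this was probably a mistake, as the more nucleophilic end of a simple nitrile ylide is usually the nitrile carbon, here C3. The step drawn here, read from left to right, is a 1,3-dipolar cycloaddition of a nitrile ylide to an alkene. Partner A is `[CH2-:5][N+:2]#[C:3]C`, which bears N2, C3 and C5, and partner B is `C/[CH:9]=[CH:8]\C(F)(F)F`, which bears C8 and C9.

Read off the drawing, the two new bonds are C3-C9 and C5-C8. The product is a five-membered ring with one nitrogen in it. C8 bears the trifluoromethyl group, C9 bears a methyl group, and C3 bears the other methyl group.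

The forecaster judged partner A to be a strongly nucleophilic dipole and partner B to be made electron-poor by the trifluoromethyl group. It reasoned that donation from partner A into partner B would dominate the frontier interaction. That pairing should make the barrier low. The forecaster expected a mild cost from the two methyl groups. The forecaster reasoned that C5 would engage C8 as the carbon best able to carry developing negative character beside the trifluoromethyl group, but probably had this argument backwards, since that ability favours attack by a nucleophile at C9. It expected C3 to be the less developed bonding partner at the transition state, and it expected the methyl on C3 to hold the C3-C9 bond back. C5-C8 should be the shorter forming bond, and C3-C9 should be considerably longer. The forecaster expected an early transition state because the barrier should be low and the step strongly exothermic. Both forming bonds should still be long there, with partner A only beginning to bend.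

Now the calculation, and I start with the frontier orbitals. It places the HOMO of partner A at -5.3 eV at B3LYP-D3(BJ)/def2-SVP and the LUMO of partner A at -0.1 eV at B3LYP-D3(BJ)/def2-SVP. For partner B it places the HOMO of partner B at -7.8 eV at B3LYP-D3(BJ)/def2-SVP and the LUMO of partner B at -0.7 eV at B3LYP-D3(BJ)/def2-SVP. Crossing over between the molecules, the gap from the HOMO of partner A to the LUMO of partner B at B3LYP-D3(BJ)/def2-SVP, 4.6 eV, is smaller than the gap from the HOMO of partner B to the LUMO of partner A at B3LYP-D3(BJ)/def2-SVP, 7.6 eV.

Next the shape of the path. The path runs in one stage, and the saddle point has a single imaginary frequency of 257i cm-1.

Energies come in here. The setting, unless another is named: enthalpy, ωB97M-V/def2-TZVP//B3LYP-D3(BJ)/def2-SVP, the gas phase, with a barrier measured from the complex of the two partners. The climb comes out as a 5.4 kcal/mol barrier at ωB97M-V/def2-TZVP//B3LYP-D3(BJ)/def2-SVP in the gas phase, in enthalpy, above the complex of the two partners. The blind forecast of 7.0 kcal/mol for the barrier in enthalpy above the complex of the two partners at ωB97M-V/def2-TZVP//B3LYP-D3(BJ)/def2-SVP in the gas phase turned out 1.6 kcal/mol too high, which counts as a hit. Over the whole path, the step comes to a reaction energy of -72.9 kcal/mol at ωB97M-V/def2-TZVP//B3LYP-D3(BJ)/def2-SVP in the gas phase, in enthalpy, between the minima at the two ends of the path.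

How much does it cost to bend each partner into its saddle-point shape? The electronic distortion energy of partner A at B3LYP-D3(BJ)/def2-SVP in the gas phase, 8.0 kcal/mol, is larger than that of partner B, 4.5 kcal/mol. Opposite that stands an electronic interaction energy of -14.0 kcal/mol between the two distorted partners at the transition state at B3LYP-D3(BJ)/def2-SVP in the gas phase.

Geometry now, bond by bond. Take C3-C9. The optimised structure has a C3-C9 distance of 2.38 Å at the transition state. The forecast of 2.55 Å for C3-C9 turned out 0.17 Å too long. Now C5-C8, on the alkene carbon that bears the trifluoromethyl group. At the saddle point the calculation has a C5-C8 distance of 2.62 Å. The forecast of 2.15 Å for C5-C8 turned out 0.47 Å too short. Side by side, C5-C8 at the transition state, 2.62 Å, is longer than C3-C9, 2.38 Å. The finished ring has a C3-C9 distance of 1.53 Å at the product end of the path and a C5-C8 distance of 1.55 Å.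

What about how far the bonds have come? The charges are IAO charges and the bond orders are of Wiberg's kind, in the IAO basis, at B3LYP-D3(BJ)/def2-SVP. The two new bonds show C3-C9 with a bond order of 0.24 at the transition state and C5-C8 with a bond order of 0.18. Two bonds already present in the partners stand at C9-C8 with a bond order of 1.64 and C5-N2 with a bond order of 1.48. Between the partners, partner A has given up 0.17 e of charge at the transition state, and partner B has taken up 0.17 e of charge at the transition state.

Now progress along each new bond. C3-C9 has made 24% of its change in bond order at the transition state, and C5-C8 has made 19% of its change in bond order. On average the two forming bonds stand at 22% of their change in bond order, with a synchronicity of 0.87 at the transition state. The blind forecast that the transition state would be early holds: the transition state is early.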